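The tert-butyl member: `CC(C)/[CH:3]=[S+:5]/[O-:6].CC(C)(C)[C:1]#[CH:2]>>CC(C)[C@H:3]1[S:5][O:6][CH:2]=[C:1]1C(C)(C)C`

The 4-bromophenyl member: `CC(C)/[CH:3]=[S+:5]/[O-:6].Brc1ccc([C:1]#[CH:2])cc1>>CC(C)[C@@H:3]1[S:5][O:6][CH:2]=[C:1]1c1ccc(Br)cc1`

The pair shown is made of two reactions of a single class: from left to right as drawn, a 1,3-dipolar cycloaddition of a sulfine (a thiocarbonyl oxide) to an alkyne each time.

One change separates the two structures: the group on C1, tert-butyl in the tert-butyl member and 4-bromophenyl in the 4-bromophenyl member. Left-hand side, each member: two separate molecules. One is the sulfine, with an isopropyl group and a hydrogen on C3, a C3-S5 double bond, a positive charge on S5 and a negative charge on O6. The other is a terminal alkyne, C1 triple-bonded to C2, with a hydrogen on C2. Right-hand side, each member: one molecule, a five-membered ring running C3, S5, O6, C2, C1 and back to C3.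

Bond changes, the same for both members. New on the right: C3-C1 and O6-C2, the two bonds that close the ring. C3-S5 drops to a single bond. C1-C2 is triple on the left and double on the right. The formal charges on S5 and O6 are gone.

Position of the changed group: on C1 on both sides, so directly on an atom whose bonds change. On the left, C1 is the substituted alkyne carbon; on the right, C1 is a ring carbon bonded to C3 and double-bonded to C2. In the 4-bromophenyl member, the benzene ring is attached to C1 through one ring carbon, and the bromine stands para to that carbon.

Neither kind of energy has structures of its own: structures and harmonic frequencies are those of B3LYP-D3(BJ)/def2-SVP; what is compared throughout is the reaction energy at B3LYP-D3(BJ)/def2-SVP in the gas phase; a difference of 1.0 kcal/mol or less is too close to call; above that, the lower reaction energy is the more negative or less positive one; one definition serves both members: right-hand side less left-hand side, taken between the separate, relaxed molecules of the two sides; the conditions behind a free energy are an ideal gas at 1 atm for each molecule, and 298.15 K; a product that is one molecule has less free motion than the two reactants had, and only the free energy counts that loss of entropy.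

Taken in electronic energy, the reaction energy is -62.8 kcal/mol in the tert-butyl member's case and -66.0 kcal/mol in the 4-bromophenyl member's; the 4-bromophenyl member's reaction energy is the lower of the two, by 3.2 kcal/mol.

The tert-butyl member has a reaction energy of -44.3 kcal/mol in free energy, the 4-bromophenyl member one of -48.2 kcal/mol, so that the 4-bromophenyl member lies 3.9 kcal/mol lower.

On paper, the 4-bromophenyl member's reaction forwards and the tert-butyl member's backwards add up to an exchange, whose energy is the 4-bromophenyl member's reaction energy less the tert-butyl member's.

As the kind of energy changes, the tert-butyl member's reaction energy shifts by +18.5 kcal/mol, the 4-bromophenyl member's by +17.8 kcal/mol; the difference between the two changes by 0.7 kcal/mol, from -3.2 kcal/mol to -3.9 kcal/mol.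

Within the class (566 counted pairs from 461 reactions), the median sizes are 17.2 kcal/mol for the shift of a reaction energy and 0.6 kcal/mol for the change of a difference; in eight pairs out of ten the change stays at 1.0 kcal/mol or less; a lower member can be named in electronic energy in 435 pairs: in free energy the same member is lower in 403, the other in none, and the call is too close in 32; this pair was itself counted.

For one more pair from the class, the difference in electronic energy is kept as the estimate in free energy, with 1.0 kcal/mol either way covering eight cases out of ten; of the 435 ranked pairs the ranking survives in 403; for a single reaction energy the median shift is 17.2 kcal/mol, two times the difference's 0.6 kcal/mol or more; agreement between the two settings is counted; the accuracy of the harmonic treatment is a separate matter.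

Carried over unchanged, this pair's difference would be off by 0.7 kcal/mol, within the 1.0 kcal/mol allowed; the ranking is the same both times: the 4-bromophenyl member lies lower in electronic energy and in free energy.

How often such an estimate holds was counted on some computed cases of the class; for further cases it may hold less often.

Oxidised sulfur needs a larger basis than def2-SVP. On the same geometries the more reliable ωB97M-V/def2-TZVP gives electronic reaction energies of -49.6 kcal/mol for the tert-butyl member and -52.5 kcal/mol for the 4-bromophenyl member.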